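Question: for the step `C=C(C[CH:8]=[O:3])[CH:5]([NH2:9])[CH2:4]O>>[H]/[N:9]=[CH:5]/C(=C)C[CH:8]([OH:3])[CH2:4]O`, what would a reader of the structures alone say about the barrier, the transition-state lengths of C8-C4 and N9-H9 and the position of the transition state, and what does the calculation give on each item?

The forecaster's first thought was that a carbon migration would run here coupled to a proton transfer. The drawn structures show the changes themselves. In the reactant `C=C(C[CH:8]=[O:3])[CH:5]([NH2:9])[CH2:4]O` the hydroxymethyl carbon C4 is attached to C5, the carbon that carries the amino group. In the product `[H]/[N:9]=[CH:5]/C(=C)C[CH:8]([OH:3])[CH2:4]O` C4 is attached to C8, the former aldehyde carbon. C4-C5 breaks and C8-C4 forms. The hydrogen H9 changes places as well: N9-H9 breaks and O3-H9 forms. C5-N9 rises to a double bond, and C8-O3 drops to a single bond. An imine stands at one end of the product and a secondary alcohol at the other.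

On the barrier, the forecaster reasoned that migrations of a saturated carbon are intrinsically difficult, since such a carbon would have to be partly bonded to two centres at once. It reasoned further that the arrangement needed for both transfers would force the alkene and the aldehyde out of their preferred planes. The forecaster judged that neither the alkene nor the hydroxyl group on C4 would stabilise the migrating carbon. A barrier above those of ordinary proton transfers or additions was therefore expected.

On the position, the forecaster argued that an imine with an alcohol should lie close in energy to an aldehyde with an amine. A central transition state was expected for that reason.

On the lengths, the forecaster pictured a weakly bonded migrating carbon, so the forming carbon-carbon bond should still be long at the saddle point. The bond from nitrogen to hydrogen was expected to be stretched, with the proton roughly midway toward oxygen.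

Now the calculation, beginning with geometry. At the saddle point the reacting atoms form a ring of six atoms, and the optimised structure has a single imaginary frequency of 452i cm-1. The new carbon-carbon contact comes out as C8-C4 at 2.21 Å at the transition state, against C8-C4 at 1.54 Å at the product end of the path. On this distance, the blind forecast of 2.15 Å for C8-C4 at the transition state was 0.06 Å too short, which counts as a hit.

The bond that C4 leaves is found as C4-C5 at 1.55 Å at the reactant end of the path and as C4-C5 at 2.47 Å at the transition state.

The hydrogen is next. The computed structures show N9-H9 at 1.02 Å at the reactant end of the path and N9-H9 at 1.05 Å at the transition state. The forecast of 1.30 Å for N9-H9 was 0.25 Å too long. Its new partner stands apart, with O3-H9 at 1.67 Å. The motion at the saddle point can be divided among the four bonds: of the stretching of the four forming and breaking bonds in the imaginary mode, C8-C4 makes up 46%, and of the stretching of the four forming and breaking bonds in the imaginary mode, N9-H9 makes up 2%.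

How far has each bond come? A convention is needed here: by bond order is meant the Wiberg bond order in the IAO basis, by charge the IAO charge, at B3LYP-D3(BJ)/def2-SVP. For the two carbon-carbon bonds, C4-C5 has covered 78% of the way to its product bond order at the transition state, and C8-C4 has covered 44% of the way to its product bond order. For the two bonds to hydrogen, N9-H9 has covered 18% of the way to its product bond order, and O3-H9 has covered 17% of the way to its product bond order. As for the sequence, along the path C8-C4 lags behind C4-C5, and along the path the bonds change in one stage. Over the whole set, the four forming and breaking bonds have made 39% of their change in bond order on average at the transition state. Regarding the position, the blind forecast that the transition state would be central does not hold: the transition state is early.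

The charges of the migrating carbon belong to the same question. The analysis assigns -0.04 e on C4 at the reactant end of the path and -0.18 e on C4 at the transition state. On the oxygen it assigns -0.37 e on O3 at the reactant end of the path and -0.52 e on O3 at the transition state.

The energies remain, and for them the level is ωB97M-V/def2-TZVP//B3LYP-D3(BJ)/def2-SVP in the gas phase and the energies are given in electronic energy, unless something else is named; a barrier is counted from the minimum at the reactant end of the path. The two ends of the path are connected by a reaction energy of -1.3 kcal/mol in electronic energy between the minima at the two ends of the path at ωB97M-V/def2-TZVP//B3LYP-D3(BJ)/def2-SVP in the gas phase. The climb to the saddle point is a barrier in electronic energy above the minimum at the reactant end of the path at ωB97M-V/def2-TZVP//B3LYP-D3(BJ)/def2-SVP in the gas phase that comes to 65.8 kcal/mol. For this height, the blind forecast of 52.0 kcal/mol for the barrier in electronic energy above the minimum at the reactant end of the path at ωB97M-V/def2-TZVP//B3LYP-D3(BJ)/def2-SVP in the gas phase was 13.8 kcal/mol too low.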